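How high is the barrier of this step, and how long are the two changing bonds at its transition state: `FC(/[C:8](=[CH:7]\Cc1ccc(OCc2ccccc2)cc1)[O:4][CH2:6][CH:5]=[CH2:3])(F)F>>c1c(COc2ccc(C[C@@H:7]([C:8](C(F)(F)F)=[O:4])[CH2:3][CH:5]=[CH2:6])cc2)cccc1`?

Let us go through it patiently. On seeing these structures, the forecaster thought of the unsubstituted parent system, and it reasoned that the barrier should be judged from that reference.

Before following that thought, read the drawing with me. In the reactant, O4 is bonded to both C8 and C6, while C8-C7 and C3-C5 are double bonds. The trifluoromethyl group sits on C8. C7 carries a methylene group joined to a benzene ring, and that ring bears a benzyloxy group. In the product, O4 is bonded to C8 alone. C3-C7 forms and C6-O4 breaks. O4-C8 rises to a double bond and C8-C7 falls to a single bond. C5-C6 rises to a double bond and C3-C5 falls to a single bond.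

As drawn, the step is a Claisen rearrangement of an allyl enol ether.

Now back to the forecaster's reasoning. The forecaster reasoned that the trifluoromethyl group on C8 should help, and it argued that the group should polarise the enol ether and stabilise the developing carbonyl-like fragment. It reasoned that the oxallyl-like and allyl-like character of the transition state would weaken the hold of O4 on C6. It expected some lowering of the barrier from this effect. The forecaster judged that the substituent on C7 should have a net effect close to neutral. The forecaster concluded that the barrier should lie somewhat beneath that of the parent.

For the geometry, the forecaster pictured a dissociative transition state, with bond breaking ahead of bond making. It reasoned that C6-O4 should be stretched slightly beyond its value in the parent because of the acceptor group. It expected C3-C7 to remain long.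

Now we can open the calculation. A neural network potential named OrbMol v2 produced both energies and geometries. Gas-phase electronic energy is meant, counted from the path's first minimum.

Let us take the height of the step. The calculation puts it at a 25.4 kcal/mol barrier. The blind guess of 27.0 kcal/mol for the barrier proved 1.6 kcal/mol too high. The barrier belongs to a single initial conformer.

Next we look at the bonds. GFN2-xTB provided the Wiberg bond orders. On the oxygen side, the saddle point has a bond order of 1.44 for C8-C7 at the transition state and a bond order of 1.40 for O4-C8. On the allyl side, it has a bond order of 1.39 for C5-C6 and a bond order of 1.54 for C3-C5.

Now turn to the bond that breaks. The reactant has C6-O4 of length 1.44 Å at the path's start. The saddle point shows a bond order of 0.43 for C6-O4 in the transition state and C6-O4 at 1.91 Å at the saddle. The guess of 1.98 Å for C6-O4 turned out 0.07 Å too long.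

Then comes the new carbon-carbon bond. The product has C3-C7 at 1.54 Å in the path's last minimum. The saddle point shows a bond order of 0.33 for C3-C7 in the transition state and C3-C7 at 2.21 Å in the transition state. The forecast of 2.35 Å for C3-C7 was 0.14 Å too long. The potential stands in for ωB97M-V with def2-TZVPD. The energy of the saddle point was lowered by three tenths of a kcal/mol, a shift fitted to DFT on similar steps.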